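`N#C/[CH:6]=[CH:2]/[CH:4]=[CH2:1].O=[N+]([O-])[CH:7]=[CH2:3]`

Let us begin with what stays put in both reactions. The molecule `[CH2:3]=[CH:7][N+](=O)[O-]` is the same each time: C7 carries the nitro group and C3 is its methylene end. It meets a four-carbon chain, C1, C4, C2, C6, with C1 as the open methylene end. Two bonds form, C1-C3 and C6-C7, and a six-membered ring closes. C4-C2 rises to a double bond, while C1-C4, C2-C6 and C3-C7 each drop to a single bond.

Now the one change, the group on C6: a cyano group in `[CH2:1]=[CH:4]/[CH:2]=[CH:6]/C#N`, an acetoxy group in `[CH2:1]=[CH:4]/[CH:2]=[CH:6]/OC(C)=O`. That group sits directly on a reacting atom, one end of the new bond C6-C7. Drawn for the cyano member, the step is `N#C/[CH:6]=[CH:2]/[CH:4]=[CH2:1].O=[N+]([O-])[CH:7]=[CH2:3]>>N#C[C@@H:6]1[CH:2]=[CH:4][CH2:1][CH2:3][C@H:7]1[N+](=O)[O-]`.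

So we have some questions on the board. How high is the barrier with each group? How far has each new bond come at the transition state, and how evenly do the two change? Where does the step end?

For the energies, energies are given in electronic energy at ωB97M-V/def2-TZVP//B3LYP-D3(BJ)/def2-SVP in the gas phase, unless something else is named, and a barrier is counted from the separated molecules. The members are compared by their exo transition states, and the endo ones are left out. In the calculation, going from the acetoxy member to the cyano member raises the barrier in electronic energy above the separated molecules at ωB97M-V/def2-TZVP//B3LYP-D3(BJ)/def2-SVP in the gas phase by 4.7 kcal/mol, from 13.3 kcal/mol to 18.0 kcal/mol.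

Next we look at the two transition states, bond by bond, and by bond order is meant the Wiberg bond order in the IAO basis, at B3LYP-D3(BJ)/def2-SVP. We take C6-C7 now, the bond that closes on the carbon bearing the group. C6-C7 has covered 24% of the way to its product bond order at the transition state of the cyano member, and C6-C7 has covered 19% of the way to its product bond order at the transition state of the acetoxy member.

What about C1-C3, at the other end of the chain? C1-C3 is further along than C6-C7 at the transition state of the cyano member, and C1-C3 is further along than C6-C7 at the transition state of the acetoxy member. Setting the members side by side, the two members are about the same in the mean share of their change in bond order that the two forming bonds have made and the share of its change in bond order that C1-C3 has made, all at the transition state.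

How evenly do the two new bonds change? The synchronicity at the transition state of the cyano member, 0.70, is larger than that at the transition state of the acetoxy member, 0.61.

And where on the path do these saddle points sit? The transition state is early in both members.

The step ends in the rings `N#C[C@@H]1C=CCC[C@H]1[N+](=O)[O-]` and `CC(=O)O[C@@H]1C=CCC[C@H]1[N+](=O)[O-]`, and here the reaction energy in electronic energy between the separate, relaxed molecules of the two sides at ωB97M-V/def2-TZVP//B3LYP-D3(BJ)/def2-SVP in the gas phase for the cyano member, -45.9 kcal/mol, is higher than that for the acetoxy member, -49.5 kcal/mol.

We finish with the level used for the geometries, where the barrier in electronic energy above the separated molecules at B3LYP-D3(BJ)/def2-SVP in the gas phase for the cyano member, 10.2 kcal/mol, is higher than that for the acetoxy member, 4.9 kcal/mol.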